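Look first at what hangs on the reacting carbons. In the diene `[CH2:1]=[CH:7]/[CH:3]=[CH:5]/OC` a methoxy group sits on C5, while the other terminus, C1, is a plain methylene end. In `[CH2:9]=[CH:6][N+](=O)[O-]` the nitro group sits on C6, and C9 is again a methylene end. Which bonds must be made? C1-C9 forms and C5-C6 forms. C7-C3 rises to a double bond, while C1-C7, C3-C5 and C6-C9 drop to single bonds. The product `CO[C@H]1C=CCC[C@@H]1[N+](=O)[O-]` is a six-membered carbocycle with the methoxy-bearing and the nitro-bearing carbon as neighbours. At the transition state the reacting atoms form a ring of six, and the approach treated here is the exo one.

How high would you put the climb from the structures alone? The forecaster reasoned that the methoxy group feeds electron density into the diene and that the nitro group pulls it out of the alkene. It thought that such a pairing should keep the barrier low among cycloadditions of this kind. For the reaction energy, the forecaster pictured two pi bonds traded for two sigma bonds, and it expected a strongly downhill result. It thought that the lost conjugation in both partners would trim this somewhat.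

Now you need a convention: what follows is electronic energy at ωB97M-V/def2-TZVP on geometries from B3LYP-D3(BJ)/def2-SVP in the gas phase wherever nothing else is named, with each barrier counted from the separated molecules. With that fixed, the saddle point stands at a barrier of 12.8 kcal/mol in electronic energy above the separated molecules at ωB97M-V/def2-TZVP//B3LYP-D3(BJ)/def2-SVP in the gas phase. On the height of the climb, the blind forecast of 15.0 kcal/mol for the barrier in electronic energy above the separated molecules at ωB97M-V/def2-TZVP//B3LYP-D3(BJ)/def2-SVP in the gas phase lies 2.2 kcal/mol over the calculated value. Across the whole step the calculation finds a reaction energy of -46.2 kcal/mol in electronic energy between the separate, relaxed molecules of the two sides at ωB97M-V/def2-TZVP//B3LYP-D3(BJ)/def2-SVP in the gas phase. The blind forecast of -37.0 kcal/mol for the reaction energy in electronic energy between the separate, relaxed molecules of the two sides at ωB97M-V/def2-TZVP//B3LYP-D3(BJ)/def2-SVP in the gas phase lies 9.2 kcal/mol over the calculated value.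

Is that the only barrier you can quote for this saddle point? By no means. Zero-point energy is the vibrational energy that a molecule keeps even in its lowest vibrational state. Including it yields a barrier of 14.5 kcal/mol in electronic energy with zero-point energy above the separated molecules at ωB97M-V/def2-TZVP//B3LYP-D3(BJ)/def2-SVP in the gas phase. The next kind is a barrier of 13.9 kcal/mol in enthalpy above the separated molecules at ωB97M-V/def2-TZVP//B3LYP-D3(BJ)/def2-SVP in the gas phase. Then comes a barrier of 27.3 kcal/mol in free energy (harmonic, 1 atm) above the separated molecules at ωB97M-V/def2-TZVP//B3LYP-D3(BJ)/def2-SVP in the gas phase. Treat the low modes differently and you have a barrier of 27.9 kcal/mol in free energy (low modes after Grimme, 1 atm) above the separated molecules at ωB97M-V/def2-TZVP//B3LYP-D3(BJ)/def2-SVP in the gas phase. Change the standard state and you quote a barrier of 25.4 kcal/mol in free energy (harmonic, 1 M) above the separated molecules at ωB97M-V/def2-TZVP//B3LYP-D3(BJ)/def2-SVP in the gas phase.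

What do other levels make of the same geometries? Here, keeping the structures of the saddle point and of the minima on both sides as B3LYP-D3(BJ)/def2-SVP gave them, the barrier in electronic energy above the separated molecules in the gas phase is 3.4 kcal/mol at B3LYP-D3(BJ)/def2-SVP, 7.8 kcal/mol at B3LYP-D3(BJ)/def2-TZVP, 2.4 kcal/mol at PBE0-D3(BJ)/def2-SVP, 8.2 kcal/mol at ωB97X-D/def2-SVP and 12.8 kcal/mol at ωB97M-V/def2-TZVP. Against the geometry's own level, in electronic energy in the gas phase, the change from B3LYP-D3(BJ)/def2-SVP to B3LYP-D3(BJ)/def2-TZVP//B3LYP-D3(BJ)/def2-SVP raises the barrier, counted from the separated molecules, by 4.4 kcal/mol. With another functional, in electronic energy in the gas phase, the change from B3LYP-D3(BJ)/def2-SVP to ωB97X-D/def2-SVP//B3LYP-D3(BJ)/def2-SVP raises the barrier, counted from the separated molecules, by 4.8 kcal/mol. And a surrounding medium? For the first continuum, going from the gas phase to a conductor-like polarizable continuum model of toluene at B3LYP-D3(BJ)/def2-SVP, in electronic energy, moves the barrier, counted from the separated molecules, by 0.4 kcal/mol, which counts as about the same. For the second, going from the gas phase to a conductor-like polarizable continuum model of acetonitrile at B3LYP-D3(BJ)/def2-SVP, in electronic energy, moves the barrier, counted from the separated molecules, by 0.5 kcal/mol, which counts as about the same.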